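Notes to self on this pair. Both reactions use the same diene, `C[C:1]1=[CH:5][CH:2]=[CH:4]C1`, a five-membered ring with a methyl group on C1, one end of the diene; C4 is the other end and carries a hydrogen. The partner is an aldehyde: `C[CH:7]=[O:9]` in one member, `[O:9]=[CH:7]C(F)(F)F` in the other. C1-C7 forms and C4-O9 forms, so a new six-membered ring closes through C1, C5, C2, C4, O9 and C7. Meanwhile C7-O9 drops to a single bond, C1-C5 and C2-C4 drop to single bonds, and C5-C2 rises to a double bond.

The one change is the group on C7: methyl in one member, trifluoromethyl in the other. It stands directly on an atom that gains a bond, one atom away from O9.

The forecaster reasoned that density would flow from the diene into the carbonyl. It expected the barrier to fall as the empty orbital of the carbonyl sank and C7 became more electrophilic. The methyl group would raise that orbital and reduce the positive character at C7. The trifluoromethyl group should do the opposite, with its three fluorine atoms withdrawing density through the bonds. The forecaster concluded that the trifluoromethyl member would have the lower barrier. It also guessed a figure for the gap.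

The level is ωB97M-V/def2-TZVP//B3LYP-D3(BJ)/def2-SVP in the gas phase and the energies are given in electronic energy, unless something else is named; a barrier is counted from the separated molecules. The members are compared by their exo transition states, and the endo ones are left out. The blind forecast that the trifluoromethyl member would have the lower barrier holds: the barrier in electronic energy above the separated molecules at ωB97M-V/def2-TZVP//B3LYP-D3(BJ)/def2-SVP in the gas phase for the methyl member, 23.6 kcal/mol, is higher than that for the trifluoromethyl member, 13.9 kcal/mol. For the size of the effect, the blind forecast of 7.0 kcal/mol for the gap by which the trifluoromethyl member would lie below the other, both barriers taken in electronic energy above the separated molecules at ωB97M-V/def2-TZVP//B3LYP-D3(BJ)/def2-SVP in the gas phase, came out 2.7 kcal/mol too small. Member against member, the barrier in electronic energy above the separated molecules at ωB97M-V/def2-TZVP//B3LYP-D3(BJ)/def2-SVP in the gas phase of the trifluoromethyl member lies 9.7 kcal/mol below that of the methyl member. For comparison, the barrier in electronic energy above the separated molecules at B3LYP-D3(BJ)/def2-SVP in the gas phase for the methyl member, 20.1 kcal/mol, is higher than that for the trifluoromethyl member, 8.6 kcal/mol.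

Next, the two transition states, bond by bond. The bond orders are of Wiberg's kind, in the IAO basis and the charges are IAO charges, at B3LYP-D3(BJ)/def2-SVP. The group stands on C7. The next bond to ask about is C1-C7, with C4-O9 beside it. The methyl member shows lengths of 2.04 Å for C1-C7 and 2.00 Å for C4-O9 at the transition state of the methyl member. The trifluoromethyl member shows lengths of 2.04 Å for C1-C7 and 2.07 Å for C4-O9 at the transition state of the trifluoromethyl member. The transition state is central in both members. The two members are about the same in the C1-C7 distance, the charge on C1, the charge on C4 and the charge on O9, all at the transition state.

Now the atom carrying the varied group, C7. Here the charge on C7 at the transition state of the trifluoromethyl member, 0.08 e, is more negative than that at the transition state of the methyl member, 0.15 e.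

Where does each step end? The product is a bridged bicycle with C1 and C4 as bridgeheads, `C[C@H]1O[C@@H]2C=C[C@@]1(C)C2` for methyl and `C[C@]12C=C[C@H](C1)O[C@@H]2C(F)(F)F` for trifluoromethyl. Across the two sides of each step, the reaction energy in electronic energy between the separate, relaxed molecules of the two sides at ωB97M-V/def2-TZVP//B3LYP-D3(BJ)/def2-SVP in the gas phase for the trifluoromethyl member, -20.4 kcal/mol, is lower than that for the methyl member, -10.4 kcal/mol.

One bond remains at the transition states, the oxygen end of the new ring. C4-O9 at the transition state of the trifluoromethyl member, 2.07 Å, is longer than that bond at the transition state of the methyl member, 2.00 Å. Does the C4-O9 distance at the transition state go along with the barrier in this pair?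

In this pair the lower barrier in electronic energy above the separated molecules at ωB97M-V/def2-TZVP//B3LYP-D3(BJ)/def2-SVP in the gas phase goes with the longer C4-O9 distance at the transition state.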